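`CC(=O)[CH:5]=[N+:2]=[N-:1].COC[C:4]1=[CH:7]CCC1`

I need two new bonds, C5-C7 and N1-C4, and I read them off `CC(=O)[CH:5]=[N+:2]=[N-:1].COC[C:4]1=[CH:7]CCC1>>COC[C@:4]12CCC[C@H:7]1[C@H:5](C(C)=O)[N:2]=[N:1]2`. C5-N2 drops to a single bond. C7-C4 drops to a single bond. The step drawn here, read from left to right, is a 1,3-dipolar cycloaddition of a diazo compound to an alkene.

Now I look at the partners. C5 carries an acetyl group and one hydrogen. C4 carries the methoxymethyl group, and C7 carries one hydrogen. C4 and C7 both belong to a carbocycle of five carbons. The new ring contains C5, N2, N1, C4 and C7, and it shares C4-C7 with that carbocycle. The product is a fused ring system, and N2 and N1 are drawn doubly bonded in it.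

Next I fix where the structures come from. The saddle point and the minima on both sides were optimised at B3LYP-D3(BJ)/def2-SVP. At the saddle point the reacting atoms form a ring of five atoms, and the carbonyl group on C5 is s-trans. I have two questions now. How high is this saddle point? How much does that number differ from level to level?

Here the level is B3LYP-D3(BJ)/def2-SVP in the gas phase, energies are told in electronic energy and a barrier is measured from the separated molecules, save where something else is named. I start with the geometry's own level and get a barrier of 10.6 kcal/mol at B3LYP-D3(BJ)/def2-SVP in the gas phase, in electronic energy, above the separated molecules. For the two sides I get a reaction energy of -32.9 kcal/mol at B3LYP-D3(BJ)/def2-SVP in the gas phase, in electronic energy, between the separate, relaxed molecules of the two sides.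

I take the next name now, as a single point on the optimised structures. Which barrier does it assign to this saddle point? Here the calculation gives a barrier of 14.7 kcal/mol at PBE0-D3(BJ)/def2-TZVP//B3LYP-D3(BJ)/def2-SVP in the gas phase, in electronic energy, above the separated molecules. The step as a whole comes out with a reaction energy of -34.8 kcal/mol at PBE0-D3(BJ)/def2-TZVP//B3LYP-D3(BJ)/def2-SVP in the gas phase, in electronic energy, between the separate, relaxed molecules of the two sides. I write down the shift. From B3LYP-D3(BJ)/def2-SVP to PBE0-D3(BJ)/def2-TZVP//B3LYP-D3(BJ)/def2-SVP the barrier, counted from the separated molecules, rises by 4.1 kcal/mol; both barriers are in electronic energy in the gas phase.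

One name remains, again a single point on the optimised structures. What does it assign? For the saddle point I read a barrier of 16.0 kcal/mol at ωB97M-V/def2-TZVP//B3LYP-D3(BJ)/def2-SVP in the gas phase, in electronic energy, above the separated molecules. For the whole step I read a reaction energy of -38.3 kcal/mol at ωB97M-V/def2-TZVP//B3LYP-D3(BJ)/def2-SVP in the gas phase, in electronic energy, between the separate, relaxed molecules of the two sides. I write down this shift too. From B3LYP-D3(BJ)/def2-SVP to ωB97M-V/def2-TZVP//B3LYP-D3(BJ)/def2-SVP the barrier, counted from the separated molecules, rises by 5.4 kcal/mol; both barriers are in electronic energy in the gas phase.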